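A methyl group and a fluorine atom are what the drawing sets on the two ketenes of this case: `C[CH:9]=[C:1]=O.FC=[C:4]=[O:3]>>C[C@@H:9]1[C:1](=O)[O:3]/[C:4]1=C/F`. As drawn, from left to right, this step is a [2+2] cycloaddition of two ketenes to a 4-alkylidene beta-lactone (the diketene type).

In the molecule `C[CH:9]=[C:1]=O`, C9 is the terminal carbon of the ketene: it carries the methyl group and one hydrogen, and it is double-bonded to C1. C1 is the central carbon, and beyond C9 it holds only a double bond to an oxygen that bears no label. In the molecule `FC=[C:4]=[O:3]`, C4 is the central carbon, double-bonded on one side to O3 and on the other to an unlabelled carbon, and that carbon holds the fluorine atom and one hydrogen. The methyl group therefore stands directly on a reacting atom, C9, while the fluorine atom stands one carbon away from C4.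

The two ketenes do not react through the same kind of bond. The methyl-bearing ketene reacts through its carbon-carbon double bond, C9-C1, and the fluorine-bearing ketene through its carbon-oxygen double bond, C4-O3. The remaining double bond of each molecule keeps its drawn form: C1 stays a carbonyl carbon, and C4 stays double-bonded to the carbon with the fluorine atom.

Two bonds form. The new bond C9-C4 joins the terminal carbon of the methyl-bearing ketene to the central carbon of the fluorine-bearing ketene. The new bond C1-O3 joins the central carbon of the methyl-bearing ketene to the oxygen of the fluorine-bearing ketene. C9-C1 drops to a single bond, and C4-O3 drops to a single bond. No bond breaks as drawn, and every atom of both ketenes stands in the product.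

The product `C[C@@H:9]1[C:1](=O)[O:3]/[C:4]1=C/F` holds a four-membered ring that runs from C9 through C1, O3 and C4 back to C9. C9 still carries the methyl group and its hydrogen, and it is drawn as a stereocentre. C4 carries the exocyclic double bond, drawn with a defined geometry, to the carbon with the fluorine atom.

At B3LYP-D3(BJ)/def2-SVP in the gas phase: electronic energies, counted from the complex of the two partners; a bond's progress is the share made of its change in Wiberg bond order between the path's two ends. The step has a barrier of 12.0 kcal/mol and a reaction energy of -36.7 kcal/mol. The saddle point has C9-C4 at 1.68 Å (bond order 0.68) and C1-O3 at 2.50 Å (bond order 0.12). At the saddle point the two forming bonds have come 40% of their way on the mean; its class, 251 steps computed alike, has a median of 33%, with eight of ten from 26% to 44%: this step lies inside that span. These steps split at their median reaction energy, -30.8 kcal/mol: the more downhill half has its saddle points at a median of 28%, the other half at 39%: in this class the bonds have come less far at the saddle points of the more downhill steps; this step is of the more downhill half. Taken class by class, 87 classes computed alike: the classes' saddle points lie at a median of 27% in the third with the most downhill median reaction energies (-107.9 kcal/mol to -31.5 kcal/mol), 39% in the middle third, 51% in the third at the uphill end (-9.5 kcal/mol to +39.7 kcal/mol); this step's class, at -30.8 kcal/mol, belongs to the middle third; for related steps textbooks know this direction, the more downhill the earlier the saddle point, as the Hammond postulate. Over the steps of this step's class the bond in C9-C4's place is the further along at the saddle point in 97 of every 100, the one in C1-O3's place in 0; in 3 the two are level or no call can be made; in this step C9-C4 is the further along. On a next step of this step's class allow for 11 points to either side of the class's median: eight of ten or more of its steps lie within that; less far the more downhill that next step is.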